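`C/[C:3](O)=[C:5](/N)[CH2:9][OH:1]`

I start with the ring in which the bonds change. At the saddle point the reacting atoms O1, C9, C5 and C3 form a ring of four atoms. I read the rest off the structures.

The reactant is `C/[C:3](O)=[C:5](/N)[CH2:9][OH:1]`. C9 is a methylene carbon. It carries the hydroxyl oxygen O1 and it is bonded to C5. C5 bears the amino group and is drawn with a double bond to C3. C3 carries a methyl group and a hydroxyl group of its own.

The product is `C[C:3](O)([OH:1])[C:5](N)=[CH2:9]`. Here O1 sits on C3. I commit to the bookkeeping, one bond at a time. C9-O1 breaks. C3-O1 forms. C3-C5 drops to a single bond. C9-C5 rises to a double bond. The hydroxyl group keeps its hydrogen and moves as a whole from one end of the three-carbon unit to the other end. C3 ends up with two hydroxyl groups and the methyl group. C9 ends up as a terminal methylene carbon.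

One bond breaks, one forms, two change their order, all in this one step. That settles what happens. Now I need energies, and a convention for them. For everything below, the level is B3LYP-D3(BJ)/def2-SVP in the gas phase and the energies are given in electronic energy, unless something else is named; a barrier is counted from the minimum at the reactant end of the path.

My questions are these. How high is the barrier at the level that gave the geometries? What do the other two levels give as single points? How does each one differ from the geometry's own level? And where does the product end of the path lie?

Barriers come ahead of everything else. For the hydroxyl shift, keeping the structures of the saddle point and of the minima on both sides as B3LYP-D3(BJ)/def2-SVP gave them, the barrier in electronic energy above the minimum at the reactant end of the path in the gas phase is 59.9 kcal/mol at B3LYP-D3(BJ)/def2-SVP, 64.7 kcal/mol at M06-2X/def2-TZVP and 59.7 kcal/mol at ωB97M-V/def2-TZVP.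

Next I turn to the reaction energies, each in its own sentence. The level of the geometries yields a reaction energy in electronic energy between the minima at the two ends of the path at B3LYP-D3(BJ)/def2-SVP in the gas phase that comes to -7.5 kcal/mol. The second level in my order yields a reaction energy in electronic energy between the minima at the two ends of the path at M06-2X/def2-TZVP//B3LYP-D3(BJ)/def2-SVP in the gas phase that comes to -8.6 kcal/mol. The third one yields a reaction energy in electronic energy between the minima at the two ends of the path at ωB97M-V/def2-TZVP//B3LYP-D3(BJ)/def2-SVP in the gas phase that comes to -8.6 kcal/mol.

Now the shifts in the barrier, in the same order of levels. Set against B3LYP-D3(BJ)/def2-SVP, M06-2X/def2-TZVP//B3LYP-D3(BJ)/def2-SVP raises the barrier, counted from the minimum at the reactant end of the path, by 4.8 kcal/mol, both in electronic energy in the gas phase. Set against B3LYP-D3(BJ)/def2-SVP, ωB97M-V/def2-TZVP//B3LYP-D3(BJ)/def2-SVP moves the barrier, counted from the minimum at the reactant end of the path, by 0.1 kcal/mol, which counts as about the same, both in electronic energy in the gas phase.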